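`C[N+:2](=[CH2:5])[CH2-:6].C[C:7]#[C:9]Br`

Which bonds must be made and broken between C5, C6, C7 and C9? Here is the reaction as drawn: `C[N+:2](=[CH2:5])[CH2-:6].C[C:7]#[C:9]Br>>C[N:2]1[CH2:5][C:7](C)=[C:9](Br)[CH2:6]1`. The step drawn here, read from left to right, is a 1,3-dipolar cycloaddition of an azomethine ylide to an alkyne. On the left you have two molecules. The ylide `C[N+:2](=[CH2:5])[CH2-:6]` is a chain of three atoms, C5, N2 and C6: N2 bears the formal positive charge and a double bond to C5, and C6 is a methylene end with the formal negative charge. The alkyne `C[C:7]#[C:9]Br` has its triple bond between C7 and C9. On the right stands one molecule, `C[N:2]1[CH2:5][C:7](C)=[C:9](Br)[CH2:6]1`, a ring of five atoms with no formal charge. What is new there? C5-C7 forms, and C6-C9 forms. And what is gone? C5-N2 drops to a single bond, and the triple bond C7-C9 is a double bond in the ring. What sits at the reacting atoms? A methyl group stands on N2, another stands on C7, and a bromine stands on C9. Everything here is at B3LYP-D3(BJ)/def2-SVP in the gas phase, the geometries and harmonic frequencies too; for both reaction energies the reactant side's energy is taken off the product side's: a difference between the separate, relaxed molecules of the two sides; in this class two molecules become one; each species counts as an ideal gas at 1 atm, 298.15 K. This step's reaction energy: -91.6 kcal/mol in electronic energy, -73.9 kcal/mol in free energy; the correction is +17.7 kcal/mol. +14.1 kcal/mol is the entropy term by itself: two freely moving molecules have become one, which trades translation and rotation for vibration; zero-point energy and thermal enthalpy make up the other +3.6 kcal/mol of the correction. Across all classes, over 22,021 computed steps in which two molecules become one (none larger than 28 non-hydrogen atoms), the corrections have their median at +18.1 kcal/mol; +16.1 kcal/mol to +19.7 kcal/mol holds four in five; without a class to go by, the estimate is the electronic reaction energy plus 18.1 kcal/mol, give or take 2.0 kcal/mol. That margin comes from the classes counted, most of them cycloadditions, and does not hold for every class: many steps that join two molecules add only about 15 kcal/mol. Set apart as this class, 482 counted steps show a median correction of +17.9 kcal/mol, with +16.3 kcal/mol to +19.5 kcal/mol for four in five; this step lies inside that range. The finer rule puts the reaction energy in free energy of a further step of the class at its electronic reaction energy plus 17.9 kcal/mol, margin 1.6 kcal/mol, as far as that range reaches from the median; neither margin says how accurate a reaction energy is at this level: each measures the spread of the correction. This step by the coarser rule: -73.5 kcal/mol, against -73.9 kcal/mol from the calculation, a gap of 0.4 kcal/mol, inside that rule's margin of 2.0 kcal/mol. The class's rule, worked likewise: -91.6 kcal/mol plus 17.9 kcal/mol gives -73.7 kcal/mol, 0.2 kcal/mol from the computed -73.9 kcal/mol, inside the class's margin of 1.6 kcal/mol; the nearer estimate is the class's.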